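The forecaster thought first of a single isomerisation in which one molecule is kept whole. The reactant is `N[C:6](N)=[CH:1]C[O:4][CH:8]=O` and the product is `N[C:6](N)([CH:8]=O)[C@H:1]1C[O:4]1`. Read from the drawn structures, the changes are these: C6-C8 forms, C1-O4 forms, C8-O4 breaks, and C6-C1, drawn double in the reactant, drops to a single bond. In the product O4, C1 and the neighbouring methylene carbon make a three-membered ring, and the formyl carbon C8 is bonded to C6, the carbon that bears the two amino groups. The reacting atoms C6, C1, O4 and C8 form a ring of four atoms at the transition state.

The forecaster reasoned that the two amino groups polarise the double bond. It reasoned that C8 would act as an electrophilic acyl centre and that O4 would become alkoxide-like as it detaches. The forecaster argued that this polarisation should make the climb easier than for an alkene lacking it, but was mistaken in treating the polarity as matched: the amino groups make C1 the nucleophilic carbon, whereas the electrophilic C8 bonds to C6. The forecaster held that the formyl group would have to swing over to C6 while O4 bends back to close the small ring. It reasoned that building this ring would be costly and that the stabilisation of the formate ester would be given up at the saddle point. The barrier was expected to be that of a demanding rearrangement of several bonds. For the geometry, the forecaster expected C8-O4 to be clearly stretched and C1-O4 to be still long. The forecaster judged that bond making and bond breaking would be in balance and that the transition state should therefore be central.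

The geometry comes next. At the saddle point the calculation gives lengths of 1.84 Å for C6-C8 and 1.97 Å for C1-O4 and 1.92 Å for C8-O4 at the transition state. Of the two bonds to oxygen, C8-O4 at the transition state, 1.92 Å, is shorter than C1-O4, 1.97 Å. For what follows, by bond order is meant the Wiberg bond order in the IAO basis, by charge the IAO charge, at B3LYP-D3(BJ)/def2-SVP on the data set's geometries. The calculation gives a C6-C8 bond order of 0.53 at the transition state, a C1-O4 bond order of 0.37 and a C8-O4 bond order of 0.41. The former double bond shows a C6-C1 bond order of 1.20. On how far each bond has come: C6-C8 stands at 57% of its change in bond order, C1-O4 stands at 38% of its change in bond order, and C8-O4 stands at 64% of its change in bond order. For the two new bonds, C6-C8 is further along than C1-O4 at the transition state. For the two bonds at oxygen, at the transition state, C1-O4 is less advanced than C8-O4. As an average, the three forming and breaking bonds have made 53% of their change in bond order on average at the transition state. The calculated charges include a charge of 0.30 e on C8 and a charge of -0.49 e on O4. The two carbons of the former double bond carry a charge of -0.03 e on C1 and a charge of 0.17 e on C6.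

The question of height remains. A convention is needed here: unless something else is named, an energy here is an electronic energy at B3LYP-D3/TZVP in the gas phase, and a barrier is counted from the reactant as the data set optimised it on its own. The energies are the RGD1 data set's own, at B3LYP-D3/TZVP; the set assigned the saddle point to this reaction with a trained classifier and reports no path followed from it at a DFT level; bond orders and charges are ours, at B3LYP-D3(BJ)/def2-SVP on the data set's geometries. For the forward direction the calculation gives a barrier of 83.4 kcal/mol in electronic energy at B3LYP-D3/TZVP in the gas phase (above the reactant as the data set optimised it on its own). Between the two sides it gives a reaction energy of 39.6 kcal/mol in electronic energy at B3LYP-D3/TZVP in the gas phase (between the molecules of the two sides, each as the data set optimised it on its own). For the back reaction it gives a reverse barrier of 43.8 kcal/mol in electronic energy at B3LYP-D3/TZVP in the gas phase (above the product as the data set optimised it on its own).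

The verdicts can now be taken item by item. On the new bond to oxygen: the blind forecast of 2.00 Å for C1-O4 at the transition state came out 0.03 Å too long, which counts as a hit. On the bond that is given up: the forecast of 1.95 Å for C8-O4 came out 0.03 Å too long, which counts as a hit. On the position of the saddle point: the blind forecast that the transition state would be central holds: this is a central transition state. On the height: the blind forecast of 49.0 kcal/mol for the barrier in electronic energy at B3LYP-D3/TZVP in the gas phase (above the reactant as the data set optimised it on its own) came out 34.4 kcal/mol too low.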